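I start with what is drawn. One partner is `C=CC[N+:4](=[CH2:8])[O-:6]`. N4 carries an allyl group, a formal positive charge and a double bond to the methylene carbon C8. O6 sits on N4 with a formal negative charge. The other partner is `CO[C:7]#[CH:1]`. C7 bears the methoxy group, and C1 is the terminal carbon with one hydrogen. The product is `C=CC[N:4]1[CH2:8][C:7](OC)=[CH:1][O:6]1`, a ring of five atoms. C8-C7 forms. O6-C1 forms. C8-N4 drops to a single bond. C7-C1 drops from a triple to a double bond. The reacting atoms form a ring of five atoms at the transition state.

How high is the climb? The forecaster reasoned that the unsubstituted methylene end leaves the approach open. It thought that the linear alkyne must bend, which should cost something. The forecaster judged the methoxy group's influence to be mixed, so it expected a barrier of the ordinary kind for this sort of addition. For the reaction energy, the forecaster argued that two weak pi bonds are traded for two sigma bonds, so the step should release plenty of energy.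

Now I need a convention: barriers are counted from the separated molecules; unless something else is named they are given in electronic energy, in the gas phase, at ωB97M-V/def2-TZVP//B3LYP-D3(BJ)/def2-SVP. For the saddle point the calculation finds a 13.6 kcal/mol barrier in electronic energy above the separated molecules at ωB97M-V/def2-TZVP//B3LYP-D3(BJ)/def2-SVP in the gas phase. The blind forecast of 15.0 kcal/mol for the barrier in electronic energy above the separated molecules at ωB97M-V/def2-TZVP//B3LYP-D3(BJ)/def2-SVP in the gas phase came out 1.4 kcal/mol too high, which counts as a hit. The product side lies at a reaction energy in electronic energy between the separate, relaxed molecules of the two sides at ωB97M-V/def2-TZVP//B3LYP-D3(BJ)/def2-SVP in the gas phase that comes to -55.1 kcal/mol. On that score, the blind forecast of -42.0 kcal/mol for the reaction energy in electronic energy between the separate, relaxed molecules of the two sides at ωB97M-V/def2-TZVP//B3LYP-D3(BJ)/def2-SVP in the gas phase came out 13.1 kcal/mol too high.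

That was one number for the barrier. I go through the kinds of energy. Zero-point energy is the vibrational energy that a molecule keeps even in its lowest state. With it included I get a 14.6 kcal/mol barrier in electronic energy with zero-point energy above the separated molecules at ωB97M-V/def2-TZVP//B3LYP-D3(BJ)/def2-SVP in the gas phase. Next is the enthalpy: going from electronic energy to enthalpy at B3LYP-D3(BJ)/def2-SVP in the gas phase moves the barrier, counted from the separated molecules, by 0.5 kcal/mol, which counts as about the same. Then the free energy, where the same saddle point stands as a 26.7 kcal/mol barrier in free energy (harmonic, 1 atm) above the separated molecules at ωB97M-V/def2-TZVP//B3LYP-D3(BJ)/def2-SVP in the gas phase. I change the treatment of the low modes and obtain a 27.4 kcal/mol barrier in free energy (low modes after Grimme, 1 atm) above the separated molecules at ωB97M-V/def2-TZVP//B3LYP-D3(BJ)/def2-SVP in the gas phase. I change the standard state as well and arrive at a 25.5 kcal/mol barrier in free energy (low modes after Grimme, 1 M) above the separated molecules at ωB97M-V/def2-TZVP//B3LYP-D3(BJ)/def2-SVP in the gas phase.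

Last question: from where do I count? I move the starting point, and the computed value is an 18.4 kcal/mol barrier in electronic energy above the complex of the two partners at ωB97M-V/def2-TZVP//B3LYP-D3(BJ)/def2-SVP in the gas phase. The same zero in free energy yields a 22.0 kcal/mol barrier in free energy (harmonic, 1 atm) above the complex of the two partners at ωB97M-V/def2-TZVP//B3LYP-D3(BJ)/def2-SVP in the gas phase. How far apart do the two zeros lie on the geometry level? There, counted from the complex of the two partners the barrier in electronic energy at B3LYP-D3(BJ)/def2-SVP in the gas phase is 6.6 kcal/mol higher than counted from the separated molecules. The depth of the complex is no sharp number here: in a double-zeta basis close partners borrow each other's basis functions, and that lowers both the complex and the transition state by a few kcal/mol against the separated molecules.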